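Reading `CC[C:4]#[C:9][CH2:5][O:1][S:2]Cc1ccccc1>>CC[C:4](=[C:9]=[CH2:5])[S@:2](Cc1ccccc1)=[O:1]`, the bond to make is C4-S2 and the bond to break is C5-O1. As drawn, from left to right, this step is a [2,3]-sigmatropic rearrangement of a propargylic sulfenate to an allenyl sulfoxide. The reactant is an open chain with an ethyl group on C4, a triple bond C4-C9, the methylene carbon C5 on C9, then O1, then S2, and a benzyl group on S2. Sulfur is divalent here, held by O1 and the benzyl carbon. The new bond goes to C4, the alkyne carbon bearing the ethyl group, at the far end of the triple bond from C5. At the saddle point C4, C9, C5, O1 and S2 form a ring of five atoms. In the product C4-C9 is a double bond where the reactant has a triple bond, C9-C5 rises to a double bond, and O1-S2 rises to a double bond. C5 is now a terminal methylene end with no oxygen on it, C4 bears the ethyl group and S2, and S2 bears the benzyl group, O1 and C4, drawn with a defined configuration at sulfur. Electronic energies in the gas phase, barriers from the reactant at its lowest located minimum; both levels on geometries from B3LYP-D3(BJ)/def2-SVP. -4.8 kcal/mol: by so much this step's barrier moves from B3LYP-D3(BJ)/def2-SVP, 21.1 kcal/mol, to B3LYP-D3(BJ)/def2-TZVP, 16.3 kcal/mol. Among the 138 steps of its class computed alike the median move is -5.2 kcal/mol; between -6.1 kcal/mol and -4.3 kcal/mol lie eight of ten: this step lies inside that span. The class's median added to the barrier at B3LYP-D3(BJ)/def2-SVP estimates the barrier at B3LYP-D3(BJ)/def2-TZVP for a next step computed alike, 0.9 kcal/mol being the allowance: in eight of ten cases or more a counted step stayed within the allowance. If nothing is added, this step's barrier at B3LYP-D3(BJ)/def2-SVP is 4.8 kcal/mol off the one at B3LYP-D3(BJ)/def2-TZVP; the sum comes to 15.9 kcal/mol with the median, 0.4 kcal/mol away: within the allowance. This step is one of the 138 steps counted.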